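`c1coc([C:6]2=[CH:2][CH2:7][C:5](=[O:4])[CH2:9]2)n1`

The ketone carbon C5 in `c1coc([C:6]2=[CH:2][CH2:7][C:5](=[O:4])[CH2:9]2)n1` carries O4 and sits between two methylene groups, C7 and C9. The whole change as drawn is `c1coc([C:6]2=[CH:2][CH2:7][C:5](=[O:4])[CH2:9]2)n1>>[O+:4]#[C-:5].c1coc([C:6]([CH:2]=[CH2:7])=[CH2:9])n1`. As drawn, from left to right, this step is a cheletropic loss of carbon monoxide from a cyclic ketone to a diene.

The ketone is a ring of five carbons, running C5, C7, C2, C6, C9 and back to C5. Its one ring double bond, C2-C6, lies opposite the carbonyl group. C2 bears a single hydrogen, and its other ring neighbour, C7, is the methylene group on that side of the carbonyl. C6 bears no hydrogen. It is bonded to C2, to C9 and to an oxazole ring, through the oxazole carbon that stands between the ring oxygen and the ring nitrogen. The substituent therefore sits on one end of the ring alkene, and the other end, C2, has hydrogen as its substituent. None of the bonds of the oxazole ring is among those that change, and C7 and C9 keep their two hydrogens each.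

Two bonds break, C7-C5 and C9-C5, and these are the two ring bonds of the carbonyl carbon. C5 and O4 leave the ring as a separate molecule, `[C-:5]#[O+:4]`, and C5-O4 ends as a triple bond in it. What remains is the open chain `[CH2:7]=[CH:2][C:6](=[CH2:9])c1ncco1`. C7-C2 rises to a double bond. C6-C9 rises to a double bond. C2-C6 drops to a single bond. C7 and C9 are now methylene ends, and the oxazole ring stands on C6, between the two new double bonds.

On geometries from B3LYP-D3(BJ)/def2-SVP throughout: electronic energies in the gas phase, with barriers from the reactant at its lowest located minimum. This step's barrier reads 53.2 kcal/mol at B3LYP-D3(BJ)/def2-SVP and 49.7 kcal/mol at B3LYP-D3(BJ)/def2-TZVP, a move by -3.5 kcal/mol. That move has a median of -3.5 kcal/mol in its class (378 steps computed alike) and runs from -4.0 kcal/mol to -2.7 kcal/mol in eight of ten: this step lies inside that span. In eight of ten or more of these steps the class's median, added to the barrier at B3LYP-D3(BJ)/def2-SVP, gave the barrier at B3LYP-D3(BJ)/def2-TZVP to within 0.8 kcal/mol: on a next step of the class computed alike allow for that much. For this step the sum is 49.7 kcal/mol and the barrier at B3LYP-D3(BJ)/def2-TZVP 49.7 kcal/mol: 0.0 kcal/mol apart, within the allowance.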